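Which groups sit on or next to the reacting atoms of `c1ccc([C:3]#[N+:5][CH2-:4])cc1.C[C:1]#[C:7]c1ccoc1>>C[C:1]1=[C:7](c2ccoc2)[C:3](c2ccccc2)=[N:5][CH2:4]1`?

As drawn, from left to right, this step is a 1,3-dipolar cycloaddition of a nitrile ylide to an alkyne.

What does the ylide carry? A phenyl ring stands on C3. A triple bond joins C3 to N5, which bears a formal positive charge, and N5 is bound to C4, a methylene carbon with a formal negative charge.

What does the alkyne carry? C1 bears a methyl group and C7 bears a furan ring, attached through a ring carbon that is not bonded to the ring oxygen. Neither C1 nor C7 bears a hydrogen.

What stands on the right side? One neutral molecule, with no formal charges, built on a five-membered ring of C1, C7, C3, N5 and C4. Among these five ring atoms, C4 alone bears hydrogen.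

Which bonds are new? Two bonds form. C3-C7 joins the phenyl-bearing carbon of the ylide to the furan-bearing carbon of the alkyne, and C4-C1 joins the methylene carbon to the methyl-bearing carbon.

Which bonds are gone? None of the drawn links between atoms is lost, and no atom leaves. The triple bond C7-C1 is drawn double on the product side, and the carbon-nitrogen triple bond of the ylide is drawn double there too. The new bond C3-C7 stands between these two double bonds.

The energies are electronic, in the gas phase; only the level of the energy changes: the geometries are those of B3LYP-D3(BJ)/def2-SVP; each reaction energy is taken between the separate, relaxed molecules of the two sides.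

The reaction energy of this step is -78.5 kcal/mol at B3LYP/def2-SVP, -89.2 kcal/mol at B3LYP-D3(BJ)/def2-SVP: a shift of -10.7 kcal/mol.

Within the class, over 296 counted steps, the shift has its median at -7.3 kcal/mol; -9.4 kcal/mol to -5.8 kcal/mol holds eight of ten; this step, one of those counted, lies under that span.

For a further step of this class, its reaction energy at B3LYP/def2-SVP less 7.3 kcal/mol stands for the one at B3LYP-D3(BJ)/def2-SVP, allowing 2.1 kcal/mol (how far the span above reaches from its median); it is the shift's spread that the margin measures: how near either level comes to the true value is another matter.

For this step the rule yields -78.5 kcal/mol less 7.3 kcal/mol, that is -85.8 kcal/mol; at B3LYP-D3(BJ)/def2-SVP the calculation gives -89.2 kcal/mol; 3.4 kcal/mol apart, outside the margin.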